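`O=c1o[cH:1][cH:5][cH:9][c:6]1F.c1coc([C:8]#[CH:4])n1`

C6-C4 and C1-C8 are the bonds to be made, and none is to be broken, in `O=c1o[cH:1][cH:5][cH:9][c:6]1F.c1coc([C:8]#[CH:4])n1>>O=C1O[C@@H:1]2[CH:5]=[CH:9][C@@:6]1(F)[CH:4]=[C:8]2c1ncco1`. As drawn, from left to right, this step is a Diels-Alder reaction of a 2-pyrone with an alkyne. The molecule on the left with the fluorine is a six-membered ring of five carbon atoms and one oxygen atom, a cyclic ester whose carbonyl carbon stands between the ring oxygen and the carbon that bears the fluorine. The ring oxygen is bonded to C1, C1 to C5, C5 to C9 and C9 to C6, and C6 carries the fluorine; C1, C5 and C9 each carry a hydrogen. Its partner is an alkyne: C4 carries a hydrogen, and C8 is bonded to the carbon that lies between the oxygen and the nitrogen of an oxazole ring. The right side is one molecule, a bicycle with C1 and C6 as its bridgeheads and three bridges between them: the ester link, the pair C5 and C9, and the pair C4 and C8. C5-C1 drops to a single bond, C6-C9 drops to a single bond, and C9-C5 rises to a double bond. C4-C8, a triple bond in the alkyne, is a double bond in the product. The new bonds pair the fluorine-bearing C6 with the hydrogen-bearing C4, and the oxygen-bearing C1 with C8, the carbon that bears the oxazole ring. C1 and C6 are stereocentres in the product. Both levels are run on one set of geometries, from B3LYP-D3(BJ)/def2-SVP; electronic energies in the gas phase are used throughout; reaction energies are differences between the separate, relaxed molecules of the two sides. For this step the calculation gives a reaction energy of -41.7 kcal/mol at M06-2X/def2-TZVP and of -46.3 kcal/mol at ωB97M-V/def2-TZVP, a shift of -4.6 kcal/mol. Over 389 counted steps of this class, shifts run from -5.9 kcal/mol to -4.3 kcal/mol in eight cases of ten, with a median of -4.9 kcal/mol; among those counted, this step lies inside that span. As to a further step of the class, take 4.9 kcal/mol off its reaction energy at M06-2X/def2-TZVP to estimate the one at ωB97M-V/def2-TZVP; 1.0 kcal/mol is the margin, as far as that span reaches from the median; that margin is on the change of level alone. Applied to this step, the rule turns -41.7 kcal/mol into -46.6 kcal/mol (less 4.9 kcal/mol); at ωB97M-V/def2-TZVP the calculation gives -46.3 kcal/mol, a gap of 0.3 kcal/mol, inside the margin.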